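`C[C:4](=O)[O:8]/[CH:1]=[N:5]/C(F)F`

An acetyl group sits on O8 and a difluoromethyl group sits on N5 in the step `C[C:4](=O)[O:8]/[CH:1]=[N:5]/C(F)F>>C[C:4](=O)[N:5](C(F)F)[CH:1]=[O:8]`. The step drawn here, read from left to right, is a Mumm rearrangement. C4 is the carbonyl carbon of the acetyl group, and it also carries a methyl group. In the reactant, its single bond to O8 links it to C1, a carbon bearing one hydrogen. C1 is joined to N5 by a double bond, giving an open chain of C4, O8, C1 and N5 in which C4 and N5 are not bonded to each other. The product is an imide: N5 is a neutral nitrogen with three carbon neighbours, namely C4, C1 and the carbon of the difluoromethyl group. C1 is now a formyl carbon, with O8 as its carbonyl oxygen. N5-C4 is the new bond, and O8-C4 is lost. C1-O8 rises to a double bond, and C1-N5 drops to a single bond. Electronic energies in the gas phase are used throughout; reaction energies are differences between the reactant and the product, each at its lowest located minimum; the geometries come from B3LYP-D3(BJ)/def2-SVP and stay the same at both levels. At B3LYP-D3(BJ)/def2-SVP this step's reaction energy is -13.8 kcal/mol; at B3LYP-D3(BJ)/def2-TZVP it is -10.6 kcal/mol; the shift is +3.2 kcal/mol. In this class, with 147 steps counted, shifts run from +1.2 kcal/mol to +2.8 kcal/mol in eight cases of ten, with a median of +2.1 kcal/mol; among those counted, this step lies over that span. For a further step of this class, add 2.1 kcal/mol to its reaction energy at B3LYP-D3(BJ)/def2-SVP to estimate the one at B3LYP-D3(BJ)/def2-TZVP, allowing 0.9 kcal/mol (how far the span above reaches from its median); it is the shift's spread that the margin measures: how near either level comes to the true value is another matter. For this step the rule yields -13.8 kcal/mol plus 2.1 kcal/mol, that is -11.7 kcal/mol; the calculation at B3LYP-D3(BJ)/def2-TZVP has -10.6 kcal/mol, a gap of 1.1 kcal/mol, outside the margin.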